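Which groups sit on the reacting atoms of `C[C:7]#[N+:6][O-:5].CC[C:4]#[C:3]C>>CC[c:4]1[c:7](C)[n:6][o:5][c:3]1C`? C7 carries a methyl group and is triply bonded to N6, which is joined to O5; N6 bears a formal positive charge and O5 a formal negative one. In the other molecule, `C[C:3]#[C:4]CC`, C4 carries an ethyl group, C3 a methyl group, and the two share a triple bond.

The step drawn here, read from left to right, is a 1,3-dipolar cycloaddition of a nitrile oxide to an alkyne.

Which bonds are new? Two bonds form: C7-C4 joins the nitrile oxide carbon to the ethyl-bearing alkyne carbon, and O5-C3 joins the oxygen to the methyl-bearing one.

What becomes of the two triple bonds? C7-N6 and C4-C3 are drawn double in the product when its ring is written with localised bonds.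

What is the product? It is the isoxazole `CCc1c(C)noc1C`, a drawn ring of five atoms that carries no formal charge.

The barriers told here are electronic energies, all at B3LYP-D3(BJ)/def2-SVP; nothing was optimised in a solvent model: the gas-phase geometries are kept, and the energy in such a model is computed on them as they are; a barrier is counted from the separated molecules.

For this step a barrier of 13.1 kcal/mol in the gas phase stands beside one of 14.2 kcal/mol in a conductor-like polarizable continuum model of toluene; that makes a shift of +1.1 kcal/mol.

Across the 285 steps counted in this class, this change of medium moves the barrier by +1.1 kcal/mol in the median; +0.6 kcal/mol to +1.6 kcal/mol covers eight of ten steps; this step, itself counted, lies within that span.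

Where a further step of this class comes in, to get the barrier in the conductor-like model of toluene, add 1.1 kcal/mol to the one in the gas phase; the margin on that is 0.5 kcal/mol, the span's greatest distance from the median; such a margin leaves the continuum model's own error aside.

Put to this step, the rule gives 13.1 kcal/mol plus 1.1 kcal/mol, or 14.2 kcal/mol: to the tenth the barrier computed in the conductor-like model of toluene; had nothing been added, 1.1 kcal/mol would lie between the two.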